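Start with what you can read off the drawings, `CC(=O)c1cccc(-[c:4]2[n:8][s:1][c:6](=O)[o:2]2)c1` and `O=[c:6]1[o:2][c:4](-c2cccc(OC(F)(F)F)c2)[n:8][s:1]1`. Each has a five-membered ring of sulfur, carbon, oxygen, carbon and nitrogen, and a benzene ring hangs from it. Which bonds must go? C4-O2 breaks and S1-C6 breaks. Carbon dioxide leaves with C6 and O2. C4, N8 and S1 stay behind as a chain on the benzene ring, drawn with a formal plus on N8 and a formal minus on S1. Note that C4 carries the benzene ring directly.

What has been changed between the two reactions? One group on that benzene ring: an acetyl group in one member, a trifluoromethoxy group in the other. It sits meta to the ring carbon bound to C4. It stands on no atom that gains or loses a bond.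

What would you forecast from the drawings alone? The forecaster reasoned that a meta group would act almost entirely through an inductive pull on the ring carbon bound to C4. It reasoned that the acetyl group would be mainly an inductive puller at this position. It thought the three fluorines would quench the donation of the oxygen in the trifluoromethoxy group. It expected a pull of about the same size from that group. The forecaster concluded that the two barriers should be essentially the same, and it thought neither could be ranked above the other.

Barriers are counted from the minimum at the reactant end of the path; unless something else is named they are given in electronic energy, in the gas phase, at ωB97M-V/def2-TZVP//B3LYP-D3(BJ)/def2-SVP. On the ranking, the blind forecast that the two barriers would come out about the same does not hold: the barrier in electronic energy above the minimum at the reactant end of the path at ωB97M-V/def2-TZVP//B3LYP-D3(BJ)/def2-SVP in the gas phase for the trifluoromethoxy member, 42.8 kcal/mol, is higher than that for the acetyl member, 41.6 kcal/mol. The blind forecast of 0.3 kcal/mol for the gap between the two barriers in electronic energy above the minimum at the reactant end of the path at ωB97M-V/def2-TZVP//B3LYP-D3(BJ)/def2-SVP in the gas phase came out 0.9 kcal/mol too small. Going from one member to the other, the barrier in electronic energy above the minimum at the reactant end of the path at ωB97M-V/def2-TZVP//B3LYP-D3(BJ)/def2-SVP in the gas phase of the trifluoromethoxy member lies 1.2 kcal/mol above that of the acetyl member.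

Now go to the transition state of each member and take the breaking bonds one at a time. Start from C4, the atom that carries the benzene ring. The bond at that atom is C4-O2, and S1-C6 is the other bond that breaks. By bond order is meant the Wiberg bond order in the IAO basis, at B3LYP-D3(BJ)/def2-SVP. How far has each bond come? At the transition state of the acetyl member, C4-O2 is further along than S1-C6. Next, at the transition state of the trifluoromethoxy member, C4-O2 is further along than S1-C6. And when you set the two side by side? The two members are about the same in the C4-O2 distance, the S1-C6 distance, the share of its change in bond order that C4-O2 has made and the share of its change in bond order that S1-C6 has made, all at the transition state.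

Where on the path does the saddle point stand? The transition state is late in both members. And where does the step end? The reaction energy in electronic energy between the minima at the two ends of the path at ωB97M-V/def2-TZVP//B3LYP-D3(BJ)/def2-SVP in the gas phase for the acetyl member, 17.5 kcal/mol, and that for the trifluoromethoxy member, 18.2 kcal/mol, are about the same.

Is there a second pair of barriers to look at? There is a barrier for the acetyl member of 33.9 kcal/mol in electronic energy above the minimum at the reactant end of the path at B3LYP-D3(BJ)/def2-SVP in the gas phase. Beside it stands a barrier for the trifluoromethoxy member of 34.9 kcal/mol in electronic energy above the minimum at the reactant end of the path at B3LYP-D3(BJ)/def2-SVP in the gas phase.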